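In `C[CH2:6][OH:3]` the carbon C6 carries a methyl group, the oxygen O3 with its hydrogen H3, and the hydrogen H6. In `CC(C)(c1ncco1)[CH:7]=[O:2]` the carbonyl carbon C7 carries a hydrogen and is joined to a carbon with no hydrogen of its own, which bears two methyl groups and a ring. That ring has five members, one nitrogen and one oxygen among them, and it is attached through the ring carbon that stands between those two. The reaction as drawn is `C[CH2:6][OH:3].CC(C)(c1ncco1)[CH:7]=[O:2]>>C[CH:6]=[O:3].CC(C)(c1ncco1)[CH2:7][OH:2]`.

As drawn, from left to right, this step is an uncatalysed transfer of two hydrogens from an alcohol to a carbonyl group.

Reading across the arrow, H6-C6 breaks and H6-C7 forms, while O3-H3 breaks and H3-O2 forms. C6-O3 rises to a double bond, and C7-O2 drops to a single bond.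

The saddle point of this step and the minima on both sides were optimised at B3LYP-D3(BJ)/def2-SVP in the gas phase, and each of the other levels discussed here is a single point on those geometries. Three questions are open. How high is the barrier at the geometry's own level? What does each of the other levels give for it? And how far does each of those numbers stand from the first?

Unless something else is named, an energy here is an electronic energy at B3LYP-D3(BJ)/def2-SVP in the gas phase and a barrier is counted from the separated molecules. For the geometry's own level, the calculation finds a barrier that comes to 15.9 kcal/mol in electronic energy above the separated molecules at B3LYP-D3(BJ)/def2-SVP in the gas phase. The first single point yields a barrier that comes to 25.4 kcal/mol in electronic energy above the separated molecules at B3LYP/6-31G(d)//B3LYP-D3(BJ)/def2-SVP in the gas phase. Next comes a barrier that comes to 23.2 kcal/mol in electronic energy above the separated molecules at M06-2X/def2-TZVP//B3LYP-D3(BJ)/def2-SVP in the gas phase. The third single point yields a barrier that comes to 23.6 kcal/mol in electronic energy above the separated molecules at ωB97X-D/6-311+G(d,p)//B3LYP-D3(BJ)/def2-SVP in the gas phase.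

What separates the two sides of the equation? The geometry's own level assigns a reaction energy that comes to -6.4 kcal/mol in electronic energy between the separate, relaxed molecules of the two sides at B3LYP-D3(BJ)/def2-SVP in the gas phase. The sequence continues with a reaction energy that comes to -5.2 kcal/mol in electronic energy between the separate, relaxed molecules of the two sides at B3LYP/6-31G(d)//B3LYP-D3(BJ)/def2-SVP in the gas phase. Next stands a reaction energy that comes to -5.3 kcal/mol in electronic energy between the separate, relaxed molecules of the two sides at M06-2X/def2-TZVP//B3LYP-D3(BJ)/def2-SVP in the gas phase. The sequence closes with a reaction energy that comes to -5.4 kcal/mol in electronic energy between the separate, relaxed molecules of the two sides at ωB97X-D/6-311+G(d,p)//B3LYP-D3(BJ)/def2-SVP in the gas phase.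

That leaves the distance between each barrier and the one at the geometry's own level, taken in the same sequence. For the first single point, set against B3LYP-D3(BJ)/def2-SVP, B3LYP/6-31G(d)//B3LYP-D3(BJ)/def2-SVP raises the barrier, counted from the separated molecules, by 9.5 kcal/mol; both barriers are in electronic energy in the gas phase. For the next, set against B3LYP-D3(BJ)/def2-SVP, M06-2X/def2-TZVP//B3LYP-D3(BJ)/def2-SVP raises the barrier, counted from the separated molecules, by 7.3 kcal/mol; both barriers are in electronic energy in the gas phase. For the remaining one, set against B3LYP-D3(BJ)/def2-SVP, ωB97X-D/6-311+G(d,p)//B3LYP-D3(BJ)/def2-SVP raises the barrier, counted from the separated molecules, by 7.7 kcal/mol; both barriers are in electronic energy in the gas phase.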